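`C[CH2:8][OH:1].FC(F)(F)[C:7](C1OCCO1)=[O:9]>>C[CH:8]=[O:1].FC(F)(F)[C@H:7](C1OCCO1)[OH:9]`

`C[CH2:8][OH:1].FC(F)(F)[C:7](c1ccc(Br)cc1)=[O:9]>>C[CH:8]=[O:1].FC(F)(F)[C@@H:7](c1ccc(Br)cc1)[OH:9]`

Taken from left to right as drawn, each of the two reactions is an uncatalysed transfer of two hydrogens from an alcohol to a carbonyl group.

Same in both the 1,3-dioxolan-2-yl member and the 4-bromophenyl member: the left-hand side holds ethanol, with H1 on O1 and H8 on C8, beside a trifluoromethyl ketone whose carbonyl group is C7=O9. The right-hand side holds acetaldehyde, with C8 and O1 as its carbonyl group, beside a secondary alcohol with its hydroxyl oxygen O9 on C7. The changes are also the same in both. New on the right-hand side are H8-C7 and H1-O9. Gone from the left-hand side are H8-C8 and O1-H1. C8-O1 rises to a double bond, and C7-O9 drops to a single bond.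

The one changed group is the substituent on C7 other than the trifluoromethyl group. In the 1,3-dioxolan-2-yl member it is a saturated five-membered ring with two oxygens, joined to C7 through the ring carbon between those oxygens. In the 4-bromophenyl member it is a benzene ring joined to C7 through one ring carbon, with bromine on the opposite ring carbon. In each member the group sits directly on C7, on the left-hand and the right-hand side alike, and C7 is an atom whose bonds change. The ring oxygens and the bromine stand further off.

The four numbers rest on the structures optimised in the gas phase; right-hand side less left-hand side, taken between the separate, relaxed molecules of the two sides: that is either member's reaction energy; lower means further towards the negative; at 1.0 kcal/mol or less apart, two reaction energies are too close to call; the four reaction energies are electronic energies, computed at B3LYP-D3(BJ)/def2-SVP.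

In the gas phase the 1,3-dioxolan-2-yl member shows a reaction energy of -12.5 kcal/mol, the 4-bromophenyl member one of -2.7 kcal/mol: the 1,3-dioxolan-2-yl member is lower in reaction energy by 9.8 kcal/mol.

Taken in a conductor-like polarizable continuum model of toluene, the reaction energy is -13.3 kcal/mol in the 1,3-dioxolan-2-yl member's case and -3.6 kcal/mol in the 4-bromophenyl member's; the two differ by 9.7 kcal/mol, with the 1,3-dioxolan-2-yl member the lower.

Run the 4-bromophenyl member's reaction forwards and the 1,3-dioxolan-2-yl member's backwards, on paper: the energy of that exchange is the 4-bromophenyl member's reaction energy less the 1,3-dioxolan-2-yl member's.

The step from the gas phase to the conductor-like model of toluene changes the reaction energy of the 1,3-dioxolan-2-yl member by -0.8 kcal/mol and that of the 4-bromophenyl member by -0.9 kcal/mol: the difference goes from +9.8 kcal/mol to +9.7 kcal/mol, a change of 0.1 kcal/mol.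

The count for this class covers 250 pairs built from 224 reactions: signs aside, the median is 0.5 kcal/mol for a reaction energy's shift and 0.3 kcal/mol for a difference's change, and 0.6 kcal/mol bounds the change in eight pairs out of ten; 160 pairs can be ranked in the gas phase, and in the conductor-like model of toluene the ranking is unchanged in 152, reversed in none and lost, as too close, in 8; this pair was itself counted for the class.

On a further pair from this class, carry the difference in the gas phase over unchanged; eight times out of ten the difference in the conductor-like model of toluene lies within 0.6 kcal/mol of that; the lower member stays the lower in 152 of 160 pairs that can be ranked; one reaction energy alone shifts by 0.5 kcal/mol in the median, more than the 0.3 kcal/mol of a difference but short of double; the counts compare one setting with the other and give no verdict on the continuum model.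

Held against that rule, this pair's difference changes by 0.1 kcal/mol, within the rule's 0.6 kcal/mol; and the 1,3-dioxolan-2-yl member keeps the lower reaction energy from the gas phase to the conductor-like model of toluene.

How often such an estimate holds was counted on some computed cases of the class; for further cases it may hold less often.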